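`CS(=O)(=O)[C@@H:9]1[CH:2]=[CH:5][CH2:6]1`

Which bonds get made and broken among C9, C2, C5 and C6 in `CS(=O)(=O)[C@@H:9]1[CH:2]=[CH:5][CH2:6]1>>CS(=O)(=O)/[CH:9]=[CH:2]\[CH:5]=[CH2:6]`? As drawn, from left to right, this step is an electrocyclic ring opening of a cyclobutene.

Notes on the reactant. The molecule on the left is a cyclobutene carrying a methylsulfonyl group, and its four-membered ring runs C9, C2, C5, C6 and back to C9. The ring's double bond lies between C2 and C5, and each of these two carbons carries one hydrogen. C6 is the ring's methylene, with two hydrogens, bonded to C5 and to C9. C9 is the one substituted ring carbon and the one stereocentre: it bears a hydrogen and the sulfonyl sulfur, and that sulfur holds two oxygens and a methyl group.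

Now the list of changes. C9-C6 breaks, and that is the ring bond between the substituted carbon and the methylene. C9-C2 rises to a double bond. C5-C6 rises to a double bond. C2-C5 drops to a single bond. No bond forms between atoms that were apart in the reactant, and the three other changes are changes of order along the carbon chain. The sulfonyl group stands outside the list: its bond to C9, its sulfur-oxygen bonds and its methyl group are drawn the same on both sides of the arrow. Reactant and product are isomers, with no atom entering or leaving.

The product is an open-chain diene. C9 now bears the sulfonyl group and one hydrogen in a double bond to C2, with the sulfonyl group and C5 drawn cis across it, and C6 is a terminal methylene.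

Geometries from B3LYP-D3(BJ)/def2-SVP; on them electronic energies in the gas phase, barriers from the reactant at its lowest located minimum. From M06-2X/def2-TZVP to ωB97M-V/def2-TZVP this step's barrier goes from 36.4 kcal/mol to 36.3 kcal/mol: by -0.1 kcal/mol. For that change the class's median is +0.3 kcal/mol over 208 steps computed alike; eight of ten lie between 0.0 kcal/mol and +0.9 kcal/mol; this step lies under the lower end of that span. The class's median move, +0.3 kcal/mol, is small: what counts on a next step of this class computed alike is the allowance: the barrier at M06-2X/def2-TZVP with the median added came within 0.6 kcal/mol of the barrier at ωB97M-V/def2-TZVP in eight of ten or more of these steps. This step's own sum, 36.7 kcal/mol, misses its barrier at ωB97M-V/def2-TZVP by 0.4 kcal/mol: within the allowance.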